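`C[C:4]1=[CH:5][C@@H:9](c2ccncc2)[O:2]1`

The two reactants differ in one group, the one on C9: `C[C:4]1=[CH:5][C@@H:9](c2ccncc2)[O:2]1` bears a 4-pyridyl group there and `C[C:4]1=[CH:5][C@@H:9](C(C)(C)C)[O:2]1` a tert-butyl group. The 4-pyridyl group is a six-membered ring with one nitrogen atom. The carbon opposite that nitrogen is bonded to C9. The tert-butyl group is bonded to C9 through a carbon bearing three methyl groups. Everything else is shared, down to the methyl group on C4.

Where does that group stand relative to the bonds that change? Each reactant is a four-membered ring of one oxygen and three carbons. The ring opens at O2-C9, which breaks. In the same step O2-C4 rises to a double bond, C5-C9 rises to a double bond and C4-C5 drops to a single bond, which leads to `C[C:4](=[O:2])/[CH:5]=[CH:9]/c1ccncc1` and `C[C:4](=[O:2])/[CH:5]=[CH:9]/C(C)(C)C`. The varied group stands directly on C9, an atom that loses a bond.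

Two questions are open. What does the swap do to the barrier, and what does it do to the breaking bond at the saddle point? The barrier comes up for answer here. Unless something else is named, an energy here is an electronic energy at ωB97M-V/def2-TZVP on geometries from B3LYP-D3(BJ)/def2-SVP in the gas phase, and a barrier is counted from the reactant at its lowest located minimum. For this pair, going from the 4-pyridyl member to the tert-butyl member raises the barrier in electronic energy above the reactant at its lowest located minimum at ωB97M-V/def2-TZVP//B3LYP-D3(BJ)/def2-SVP in the gas phase by 3.1 kcal/mol, from 23.8 kcal/mol to 26.9 kcal/mol.

Now the transition state of each member, starting from the bond that has the varied group at one of its ends. How stretched is O2-C9 at the saddle point? In the optimised structures, O2-C9 at the transition state of the 4-pyridyl member, 1.97 Å, is shorter than that bond at the transition state of the tert-butyl member, 2.01 Å.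

How far has O2-C9 travelled on its way from reactant to product? Bond orders are Wiberg bond orders in the IAO basis, at B3LYP-D3(BJ)/def2-SVP. On that scale, the share of its change in bond order that O2-C9 has made at the transition state of the 4-pyridyl member, 47%, and that at the transition state of the tert-butyl member, 49%, are about the same.

Where does each saddle point stand on the path between reactant and product? In the calculation, the transition state is central in both members.

By the end of the step the ring is open, with O2 a carbonyl oxygen on C4 and the group on C9 at the end of a carbon-carbon double bond. How does each product compare in energy with its reactant? The reaction energy in electronic energy between the separate, relaxed molecules of the two sides at ωB97M-V/def2-TZVP//B3LYP-D3(BJ)/def2-SVP in the gas phase for the tert-butyl member, -22.7 kcal/mol, is higher than that for the 4-pyridyl member, -25.9 kcal/mol.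

In the calculation, the geometry method has its own pair of barriers, and the barrier in electronic energy above the reactant at its lowest located minimum at B3LYP-D3(BJ)/def2-SVP in the gas phase for the 4-pyridyl member, 19.9 kcal/mol, is lower than that for the tert-butyl member, 24.4 kcal/mol.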